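The forecaster thought at once of an alkyl group hopping along a chain. The starting material is `C=C[C:7](=O)[CH2:2][CH:1](N)[CH:6](C)C`. C1 carries the amino group and is joined to C6, the isopropyl carbon, and to the methylene carbon C2. C2 in turn is joined to the ketone carbon C7, which also bears the vinyl group. The products are `N[CH:1]=[CH2:2]` and `C=C[C:7](=O)[CH:6](C)C`. Reading one side against the other, C6-C7 forms, C1-C6 breaks and C2-C7 breaks, while C1-C2 rises to a double bond. The four reacting atoms C1, C2, C7 and C6 make up the ring of the transition state.

The forecaster reasoned that a thermal shift of a saturated carbon through such a tight ring should be costly, since the migrating carbon would be poorly bonded to both ends on its way. It expected the substituents to soften this. The amino group on C1 should, to the forecaster, steady C1 while its bond to C6 stretches. The forecaster judged the ketone carbon to be a willing place for the migrating carbon to land. The forecaster thought the branched C6 would travel well. The barrier was still expected to be high for a process of this kind. On geometry, the forecaster pictured an open ring in which the breaking C2-C7 bond would be clearly stretched. It reasoned that the forming C6-C7 bond should be the longer of the two, since the ketone carbon would still be largely trigonal. With one bond pictured as partly broken and the other as partly made to about the same degree, the forecaster expected a saddle point in the middle of the path.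

Now to the optimised saddle point, starting with the new bond. The calculation finds a C6-C7 distance of 2.03 Å at the transition state, against a C6-C7 distance of 1.53 Å at the product end of the path. For this contact, the blind forecast of 2.25 Å for C6-C7 at the transition state is 0.22 Å longer than the calculated value.

The bond between the methylene carbon and the ketone carbon comes next. It starts from a C2-C7 distance of 1.52 Å at the reactant end of the path, and the saddle point has a C2-C7 distance of 1.59 Å at the transition state. The forecast of 2.10 Å for C2-C7 is 0.51 Å longer than the calculated value.

The third bond of the ring is the one that lets the isopropyl carbon go. It shows a C1-C6 distance of 1.56 Å at the reactant end of the path and a C1-C6 distance of 2.60 Å at the transition state. Setting the two breaking bonds side by side, C2-C7 at the transition state, 1.59 Å, is shorter than C1-C6, 2.60 Å.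

How far has each bond come by a count of electrons? A word on the bookkeeping: the charges are IAO charges and the bond orders are of Wiberg's kind, in the IAO basis, at B3LYP-D3(BJ)/def2-SVP. By that count C1-C6 stands at 88% of its change in bond order at the transition state, and C6-C7 stands at 55% of its change in bond order. For the remaining bond, C2-C7 stands at 15% of its change in bond order. The spread among them is caught by a synchronicity of 0.65 at the transition state. The making of C6-C7 and the breaking of C2-C7 are less evenly advanced than the forecaster pictured, with C6-C7 ahead. As for the sequence, along the path C1-C6 changes before C2-C7, and along the path C6-C7 changes before C2-C7. All of this happens in one pass over one saddle point: the path runs in one stage.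

The motion at the top of the hill is worth a look too. The structure has a single imaginary frequency of 566i cm-1, and C6-C7 makes up 82% of the stretching of the three forming and breaking bonds in the imaginary mode.

The charges on the two atoms that part company can be followed as well. The isopropyl carbon carries -0.09 e on C6 at the reactant end of the path and -0.21 e on C6 at the transition state. Its former partner carries 0.02 e on C1 at the reactant end of the path and 0.12 e on C1 at the transition state.

Where along the path does the saddle point sit? Over the ring as a whole, the three forming and breaking bonds have made 53% of their change in bond order on average. On that question, the blind forecast that the transition state would be central holds: the saddle point is central.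

That leaves the energies. By way of convention, what follows is electronic energy at ωB97M-V/def2-TZVP on geometries from B3LYP-D3(BJ)/def2-SVP in the gas phase wherever nothing else is named, with each barrier counted from the minimum at the reactant end of the path. The fragmentation comes with a 16.5 kcal/mol reaction energy in electronic energy between the minima at the two ends of the path at ωB97M-V/def2-TZVP//B3LYP-D3(BJ)/def2-SVP in the gas phase. The climb to the four-membered saddle point comes out as an 81.2 kcal/mol barrier in electronic energy above the minimum at the reactant end of the path at ωB97M-V/def2-TZVP//B3LYP-D3(BJ)/def2-SVP in the gas phase. Set against that figure, the blind forecast of 62.0 kcal/mol for the barrier in electronic energy above the minimum at the reactant end of the path at ωB97M-V/def2-TZVP//B3LYP-D3(BJ)/def2-SVP in the gas phase lies 19.2 kcal/mol under the calculated value.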